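A sceptic starts with what is drawn: `O=c1o[cH:9][cH:2][cH:6][c:5]1F.CO[C:4]#[C:3]C>>CO[C:4]1=[C:3](C)[C@:5]2(F)C(=O)O[C@H:9]1[CH:2]=[CH:6]2`. In the ring of `O=c1o[cH:9][cH:2][cH:6][c:5]1F`, C5 carries the fluorine and stands next to the carbonyl carbon, while C9 carries a hydrogen and stands next to the ring oxygen. In `C[C:3]#[C:4]OC`, C4 carries the methoxy group and C3 carries the methyl group. As drawn, from left to right, this step is a Diels-Alder reaction of a 2-pyrone with an alkyne. Two bonds form, C5-C3 and C9-C4. The carbon with the methyl group thus joins the carbon with the fluorine, and the carbon with the methoxy group joins the carbon next to the ring oxygen. In the ring, C6-C2 rises to a double bond, C5-C6 drops to a single bond and C2-C9 drops to a single bond. C3-C4, drawn triple on the left, is drawn double on the right.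

What has to be known next? How high is the climb to the saddle point? From which starting point is it counted? Does the figure stay put when the level of theory changes, or when a solvent surrounds the molecules?

A number needs a convention: the level is ωB97M-V/def2-TZVP//B3LYP-D3(BJ)/def2-SVP in the gas phase and the energies are given in electronic energy, unless something else is named; a barrier is counted from the separated molecules. For this step the calculation arrives at a barrier above the separated molecules, in electronic energy at ωB97M-V/def2-TZVP//B3LYP-D3(BJ)/def2-SVP in the gas phase that comes to 19.0 kcal/mol.

Can the same saddle point be counted from anywhere else? The minimum at the reactant end of the path is a complex of the two partners. The saddle point also has a barrier above the complex of the two partners, in electronic energy at ωB97M-V/def2-TZVP//B3LYP-D3(BJ)/def2-SVP in the gas phase that comes to 26.0 kcal/mol. How far apart do the two zeros lie on the level that built the geometries? Counted from the complex of the two partners the barrier in electronic energy at B3LYP-D3(BJ)/def2-SVP in the gas phase is 9.3 kcal/mol higher than counted from the separated molecules. One caution: in a basis of this size each partner borrows the other's basis functions once the two are close, which lowers the complex and the transition state by a few kcal/mol against the separated molecules (basis-set superposition).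

Now keep the geometries and change the level: what becomes of the barrier? On the geometries optimised at B3LYP-D3(BJ)/def2-SVP, the saddle point's and those of the minima on both sides, the barrier in electronic energy above the separated molecules in the gas phase comes to 14.8 kcal/mol at B3LYP-D3(BJ)/def2-SVP, 18.6 kcal/mol at B3LYP-D3(BJ)/def2-TZVP, 20.0 kcal/mol at M06-2X/def2-TZVP, 15.7 kcal/mol at PBE0-D3(BJ)/def2-TZVP and 19.0 kcal/mol at ωB97M-V/def2-TZVP. How far does each level stand from the one that built the geometries? With B3LYP-D3(BJ)/def2-SVP as the reference, B3LYP-D3(BJ)/def2-TZVP//B3LYP-D3(BJ)/def2-SVP gives a barrier, counted from the separated molecules, that is 3.8 kcal/mol higher, in electronic energy in the gas phase. Likewise, with B3LYP-D3(BJ)/def2-SVP as the reference, M06-2X/def2-TZVP//B3LYP-D3(BJ)/def2-SVP gives a barrier, counted from the separated molecules, that is 5.2 kcal/mol higher, in electronic energy in the gas phase. In the third comparison, with B3LYP-D3(BJ)/def2-SVP as the reference, PBE0-D3(BJ)/def2-TZVP//B3LYP-D3(BJ)/def2-SVP moves the barrier, counted from the separated molecules, by no more than 0.9 kcal/mol, which counts as about the same, in electronic energy in the gas phase.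

One question about the surroundings remains: what does a continuum of solvent do to the barrier? For the first solvent, going from the gas phase to a conductor-like polarizable continuum model of acetonitrile at B3LYP-D3(BJ)/def2-SVP, in electronic energy, raises the barrier, counted from the separated molecules, by 2.0 kcal/mol, and going from the gas phase to the SMD (solvation model based on density) continuum model of acetonitrile at B3LYP-D3(BJ)/def2-SVP, in electronic energy, raises the barrier, counted from the separated molecules, by 1.7 kcal/mol. For the second solvent, going from the gas phase to a conductor-like polarizable continuum model of toluene at B3LYP-D3(BJ)/def2-SVP, in electronic energy, raises the barrier, counted from the separated molecules, by 1.1 kcal/mol, and going from the gas phase to the SMD (solvation model based on density) continuum model of toluene at B3LYP-D3(BJ)/def2-SVP, in electronic energy, moves the barrier, counted from the separated molecules, by 0.9 kcal/mol, which counts as about the same.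

Where does the path lead, once it reaches `COC1=C(C)[C@@]2(F)C=C[C@@H]1OC2=O`? The step has a reaction energy of -40.1 kcal/mol between the minima at the two ends of the path, in electronic energy at ωB97M-V/def2-TZVP//B3LYP-D3(BJ)/def2-SVP in the gas phase. The geometry's own level gives a reaction energy of -34.4 kcal/mol between the minima at the two ends of the path, in electronic energy at B3LYP-D3(BJ)/def2-SVP in the gas phase.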